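`CN(C)/[CH:6]=[CH:4]/[CH:3]=[CH2:8].N#C[C:2]#[CH:7]`

The bonds of this step change in a ring of six reacting atoms at the saddle point, C6, C4, C3, C8, C2 and C7, taken from `CN(C)/[CH:6]=[CH:4]/[CH:3]=[CH2:8].N#C[C:2]#[CH:7]>>CN(C)[C@H:6]1[CH:4]=[CH:3][CH2:8][C:2](C#N)=[CH:7]1`. As drawn, from left to right, this step is a Diels-Alder reaction with an alkyne as the dienophile. On the left, a chain of four carbons runs from C6, which bears the dimethylamino group, through C4 and C3 to the methylene end C8. The second molecule has C2, bearing the cyano group, triply bonded to C7, which bears a hydrogen. Reading across the arrow, two bonds form, C8-C2 and C6-C7. C3-C4 rises to a double bond. C8-C3 and C4-C6 each drop to a single bond. C2-C7 is drawn triple on the left and double on the right.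

The saddle point and the minima on both sides were optimised at B3LYP-D3(BJ)/def2-SVP, and each other level named below is a single point on those geometries. How high does the saddle point lie above the two separate molecules, and how far does that number differ from one level to another? What does the dispersion term contribute, and what happens at levels with a different basis set? Here the level is B3LYP-D3(BJ)/def2-SVP in the gas phase, energies are told in electronic energy and a barrier is measured from the separated molecules, save where something else is named.

Take the dispersion term to begin with. At B3LYP-D3(BJ)/def2-SVP, in electronic energy, the D3(BJ) dispersion term lowers the barrier, counted from the separated molecules, by 8.5 kcal/mol. Next comes PBE0-D3(BJ)/def2-TZVP, a single point with a different basis set from the optimisation. Going from B3LYP-D3(BJ)/def2-SVP to PBE0-D3(BJ)/def2-TZVP//B3LYP-D3(BJ)/def2-SVP, in electronic energy in the gas phase, moves the barrier, counted from the separated molecules, by 0.4 kcal/mol: the two values count as about the same. What of ωB97M-V/def2-TZVP, the remaining single point on these geometries? Going from B3LYP-D3(BJ)/def2-SVP to ωB97M-V/def2-TZVP//B3LYP-D3(BJ)/def2-SVP, in electronic energy in the gas phase, raises the barrier, counted from the separated molecules, by 5.0 kcal/mol.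

With the shifts in hand, the barriers themselves can be set down in the same order. The step has a 13.7 kcal/mol barrier at B3LYP-D3(BJ)/def2-SVP in the gas phase, in electronic energy, above the separated molecules. Beside it stands a 22.2 kcal/mol barrier at B3LYP/def2-SVP//B3LYP-D3(BJ)/def2-SVP in the gas phase, in electronic energy, above the separated molecules. The next single point supplies a 13.3 kcal/mol barrier at PBE0-D3(BJ)/def2-TZVP//B3LYP-D3(BJ)/def2-SVP in the gas phase, in electronic energy, above the separated molecules. The remaining one supplies an 18.7 kcal/mol barrier at ωB97M-V/def2-TZVP//B3LYP-D3(BJ)/def2-SVP in the gas phase, in electronic energy, above the separated molecules.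

Now the reaction energies, in the same order, for the passage from the two separate molecules to the ring of the product. The step carries a -57.9 kcal/mol reaction energy at B3LYP-D3(BJ)/def2-SVP in the gas phase, in electronic energy, between the separate, relaxed molecules of the two sides. Beside it stands a -49.6 kcal/mol reaction energy at B3LYP/def2-SVP//B3LYP-D3(BJ)/def2-SVP in the gas phase, in electronic energy, between the separate, relaxed molecules of the two sides. The next single point supplies a -63.2 kcal/mol reaction energy at PBE0-D3(BJ)/def2-TZVP//B3LYP-D3(BJ)/def2-SVP in the gas phase, in electronic energy, between the separate, relaxed molecules of the two sides. The remaining one supplies a -60.6 kcal/mol reaction energy at ωB97M-V/def2-TZVP//B3LYP-D3(BJ)/def2-SVP in the gas phase, in electronic energy, between the separate, relaxed molecules of the two sides.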